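Where on the way from the two molecules to the ring does the saddle point lie? Start from the drawing: `Br[C:6]#[N+:1][O-:7].c1ccc([C:2]2=[CH:9]CCC2)nc1>>Br[C:6]1=[N:1][O:7][C@H:9]2CCC[C@@:2]12c1ccccn1`. The step drawn here, read from left to right, is a 1,3-dipolar cycloaddition of a nitrile oxide to an alkene. Partner A is `[O-:7][N+:1]#[C:6]Br`, which bears N1, C6 and O7, and partner B is `[CH:9]1=[C:2](c2ccccn2)CCC1`, which bears C2 and C9.

Reading the labels: C6 carries the bromine and is triple-bonded to N1, which bears the formal positive charge, and O7 on N1 bears the formal negative charge. On the other side, C2 and C9 are the double bond of a five-membered carbon ring; C2 carries the pyridine ring and C9 one hydrogen. Two bonds form, C6-C2 and O7-C9, and a new ring of five atoms closes through C6, N1, O7, C9 and C2. C2-C9 drops to a single bond, and C6-N1 ends as a double bond with the bromine still on C6. Nothing breaks outright.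

Open for me: how long are the new bonds at the saddle point, how far has each come, which partner gives electrons, what does the bending cost, and how high is the climb?

The optimised transition state has lengths of 2.30 Å for C6-C2 and 2.35 Å for O7-C9 at the transition state. The path ends with C6-C2 measuring 1.52 Å at the product end of the path and O7-C9 measuring 1.46 Å. The charges are IAO charges and the bond orders are of Wiberg's kind, in the IAO basis, at B3LYP-D3(BJ)/def2-SVP. The bond order of C6-C2 at the transition state, 0.23, and that of O7-C9, 0.20, are about the same, and the two forming bonds have made 23% of their change in bond order on average at the transition state. Of the drawn multiple bonds, the saddle point holds C6-N1 with a bond order of 2.08 and C2-C9 with a bond order of 1.55. The saddle point is early, and along the path the bonds change in one stage.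

Which way does charge move? Partner B has given up 0.07 e of charge at the transition state, and partner A has taken up 0.07 e of charge at the transition state.

Then the energies. Here the level is ωB97M-V/def2-TZVP//B3LYP-D3(BJ)/def2-SVP in the gas phase, energies are told in electronic energy and a barrier is measured from the separated molecules, save where something else is named. What does bending each partner into its saddle-point shape cost? The electronic distortion energy of partner B at B3LYP-D3(BJ)/def2-SVP in the gas phase, 3.8 kcal/mol, is smaller than that of partner A, 16.2 kcal/mol. On the other side of the ledger stands an electronic interaction energy of -16.9 kcal/mol between the two distorted partners at the transition state at B3LYP-D3(BJ)/def2-SVP in the gas phase.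

How high is the climb, then? The calculation gives a 7.9 kcal/mol barrier at ωB97M-V/def2-TZVP//B3LYP-D3(BJ)/def2-SVP in the gas phase, in electronic energy, above the separated molecules. And where does the step end? The computed step closes with a -59.5 kcal/mol reaction energy at ωB97M-V/def2-TZVP//B3LYP-D3(BJ)/def2-SVP in the gas phase, in electronic energy, between the separate, relaxed molecules of the two sides.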